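`N#C[C:4]#[N+:7][O-:9].O=C1CCC[CH:5]=[C:3]1Cl`

Notes to self on the bonds, so I can rebuild this later. Two new bonds have to form: C4-C5 and O9-C3. Nothing is drawn as broken. The whole step is `N#C[C:4]#[N+:7][O-:9].O=C1CCC[CH:5]=[C:3]1Cl>>N#C[C:4]1=[N:7][O:9][C@:3]2(Cl)C(=O)CCC[C@H:5]12`.

Reading the structures. In `N#C[C:4]#[N+:7][O-:9]` the carbon C4 carries a cyano group and is triply bonded to N7, which bears the formal positive charge; O9 bears the negative one. In `O=C1CCC[CH:5]=[C:3]1Cl` the alkene C5-C3 lies inside a six-membered ring; C3 carries the chlorine and is attached to the carbonyl carbon, while C5 carries a hydrogen. In the product `N#C[C:4]1=[N:7][O:9][C@:3]2(Cl)C(=O)CCC[C@H:5]12` the C4-N7 bond drops to a double bond and C5-C3 drops to a single bond. C3 ends up bonded to O9, to chlorine, to the carbonyl carbon and to C5. At the saddle point the reacting atoms C4, N7, O9, C3 and C5 form a ring of five atoms.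

How the numbers were obtained: the saddle point and the minima on both sides were optimised at B3LYP-D3(BJ)/def2-SVP, and every other level is a single point on those geometries.

Questions to keep open. How high is the barrier at the geometry's own level? What does each of the other levels give for it, and for the reaction energy?

Convention before any energy: what follows is electronic energy at B3LYP-D3(BJ)/def2-SVP in the gas phase wherever nothing else is named, with each barrier counted from the separated molecules. At the geometry's own level the calculation gives a barrier in electronic energy above the separated molecules at B3LYP-D3(BJ)/def2-SVP in the gas phase that comes to 9.0 kcal/mol. The product side comes with a reaction energy of -35.7 kcal/mol in electronic energy between the separate, relaxed molecules of the two sides at B3LYP-D3(BJ)/def2-SVP in the gas phase.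

Now the same basis set under other names. One single point has a barrier in electronic energy above the separated molecules at B3LYP/def2-SVP//B3LYP-D3(BJ)/def2-SVP in the gas phase that comes to 17.5 kcal/mol. As for the shift, set against B3LYP-D3(BJ)/def2-SVP, B3LYP/def2-SVP//B3LYP-D3(BJ)/def2-SVP raises the barrier, counted from the separated molecules, by 8.5 kcal/mol, both in electronic energy in the gas phase. Its companion is a reaction energy of -27.6 kcal/mol in electronic energy between the separate, relaxed molecules of the two sides at B3LYP/def2-SVP//B3LYP-D3(BJ)/def2-SVP in the gas phase.

Next on that basis set I find a barrier in electronic energy above the separated molecules at ωB97X-D/def2-SVP//B3LYP-D3(BJ)/def2-SVP in the gas phase that comes to 13.2 kcal/mol. Here set against B3LYP-D3(BJ)/def2-SVP, ωB97X-D/def2-SVP//B3LYP-D3(BJ)/def2-SVP raises the barrier, counted from the separated molecules, by 4.2 kcal/mol, both in electronic energy in the gas phase.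

Then the two levels with the other double-zeta basis. One of them yields a barrier in electronic energy above the separated molecules at B3LYP-D3(BJ)/6-31G(d)//B3LYP-D3(BJ)/def2-SVP in the gas phase that comes to 7.6 kcal/mol. For this one, set against B3LYP-D3(BJ)/def2-SVP, B3LYP-D3(BJ)/6-31G(d)//B3LYP-D3(BJ)/def2-SVP lowers the barrier, counted from the separated molecules, by 1.4 kcal/mol, both in electronic energy in the gas phase. Its neighbour returns a barrier in electronic energy above the separated molecules at M06-2X/6-31G(d)//B3LYP-D3(BJ)/def2-SVP in the gas phase that comes to 12.8 kcal/mol. Against the home value, set against B3LYP-D3(BJ)/def2-SVP, M06-2X/6-31G(d)//B3LYP-D3(BJ)/def2-SVP raises the barrier, counted from the separated molecules, by 3.8 kcal/mol, both in electronic energy in the gas phase.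

The remaining entry is the triple-zeta one, with a barrier in electronic energy above the separated molecules at ωB97M-V/def2-TZVP//B3LYP-D3(BJ)/def2-SVP in the gas phase that comes to 13.2 kcal/mol. For the comparison, set against B3LYP-D3(BJ)/def2-SVP, ωB97M-V/def2-TZVP//B3LYP-D3(BJ)/def2-SVP raises the barrier, counted from the separated molecules, by 4.1 kcal/mol, both in electronic energy in the gas phase. Its product side stands at a reaction energy of -47.2 kcal/mol in electronic energy between the separate, relaxed molecules of the two sides at ωB97M-V/def2-TZVP//B3LYP-D3(BJ)/def2-SVP in the gas phase.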